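Which bonds have to be made and broken in `C/[N:2]=[C:6](\C)[CH-:5][N+:9]#[C:7]C1CC1>>C[n:2]1[c:6](C)[cH:5][n:9][c:7]1C1CC1`, and what are the molecules on its two sides?

As drawn, from left to right, this step is a ring closure of a C-imidoyl nitrile ylide to an imidazole.

One bond has to be made, C7-N2, and the drawing marks none as broken. In a Kekulé drawing of the product, C7-N9 drops from a triple to a double bond, C6-N2 drops to a single bond and C5-C6 rises to a double bond. The reactant is an open chain, N2, C6, C5, N9, C7 in that sequence, with a formal negative charge on C5 and a formal positive charge on N9. N2 carries a methyl group, C6 a second methyl group and C5 one hydrogen. C7, at the other end of the chain, carries a cyclopropyl group and has N9 as its one other partner. The product is a neutral imidazole, a ring of five atoms, with no formal charge on any atom. N9 stands in this ring between C5 and C7 and carries no group. N2 is bonded to its methyl group, C6 and C7, and C7 is bonded to N2, N9 and the cyclopropyl group.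

One set of geometries, optimised at B3LYP-D3(BJ)/def2-SVP, serves both levels; reaction energies are differences between the reactant and the product, each at its lowest located minimum; electronic energies in the gas phase are used throughout.

At B3LYP/def2-SVP this step's reaction energy is -58.4 kcal/mol; at B3LYP-D3(BJ)/def2-SVP it is -59.3 kcal/mol; that is a shift of -0.9 kcal/mol.

For this class (43 counted steps), the median shift is -2.1 kcal/mol, with eight of ten between -2.8 kcal/mol and -0.8 kcal/mol; among those counted, this step lies inside that span.

For a further step of this class, the estimate of the reaction energy at B3LYP-D3(BJ)/def2-SVP is the value at B3LYP/def2-SVP less 2.1 kcal/mol; the margin is 1.3 kcal/mol, as far as that span reaches from the median; the margin is on the shift between the two levels alone, not on how accurate either level is.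

Worked on this step, -58.4 kcal/mol less 2.1 kcal/mol makes -60.5 kcal/mol; the value computed at B3LYP-D3(BJ)/def2-SVP is -59.3 kcal/mol, a gap of 1.2 kcal/mol, inside the margin.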